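Seeing a five-membered lactam with a hydroxyl group next to nitrogen, the forecaster thought of a carbon shift tied to a proton hop. The starting material is `CN1[C:3](=[O:6])C[CH:9](C)[CH:2]1[OH:5]` and the product is `CN([C:3]1([OH:6])C[CH:9]1C)[CH:2]=[O:5]`. The drawings give the bookkeeping. C2 carries the hydroxyl oxygen O5, the ring nitrogen and the ring carbon C9, which bears a methyl group. C3 is the carbonyl carbon of the lactam, with O6 on it. In the step C2-C9 breaks and C9-C3 forms, so the five-membered ring is replaced by a three-membered one made of C3, C9 and the methylene carbon. The proton H5 changes oxygen: O5-H5 breaks and O6-H5 forms. C2-O5 rises to a double bond, which leaves a formyl group on nitrogen, and C3-O6 drops to a single bond, which leaves a hydroxyl group on the small ring.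

The forecaster reasoned that a carbon bridging its old and its new partner would be costly in itself. It reasoned that the cost should go up further because the receiving carbon belongs to the same small ring. The forecaster argued that nitrogen donation would make the carbonyl carbon a poor target for the incoming carbon. The forecaster thought that the proton arriving on O6 could help there, but it judged that the hydroxyl group would give up its proton reluctantly and that the hop would be geometrically tight. On energy the forecaster expected the cyclopropane product to lie well above the lactam. From that the forecaster inferred that the saddle point should look like the product, with the new carbon-carbon bond substantially made and the proton largely arrived on O6. A demanding barrier was expected on all these counts.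

Now to the calculation, geometry before energy. At the saddle point the reacting atoms form a ring of six atoms. For the new carbon-carbon bond the optimised structure has C9-C3 at 2.07 Å at the transition state, against C9-C3 at 1.51 Å at the product end of the path. The blind forecast of 1.95 Å for C9-C3 at the transition state came out 0.12 Å too short, which counts as a hit. The bond that C9 gives up is found with C2-C9 at 2.32 Å, having started with C2-C9 at 1.54 Å at the reactant end of the path.

The proton is the other part of the event. The saddle point places O6-H5 at 1.14 Å at the transition state and O5-H5 at 1.34 Å. As for the oxygen that receives it, the forecast of 1.15 Å for O6-H5 came out 0.01 Å too long, which counts as a hit. On the course of the transfer, along the path O5-H5 and O6-H5 change together, and the path runs in one stage.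

Lengths say where the atoms are; bond orders say how much bonding has moved. A note on definitions: the bond orders are of Wiberg's kind, in the IAO basis and the charges are IAO charges, at B3LYP-D3(BJ)/def2-SVP. For the carbon shift, C9-C3 stands at 32% of its change in bond order at the transition state, while C2-C9 stands at 64% of its change in bond order. For the proton, O6-H5 stands at 62% of its change in bond order and O5-H5 stands at 63% of its change in bond order. Over the whole set, the four forming and breaking bonds have made 55% of their change in bond order on average. Regarding the place of the saddle point on the path, the blind forecast that the transition state would be late does not hold: the saddle point is central.

What remains is the cost. The convention for the energies: barriers are counted from the minimum at the reactant end of the path; unless something else is named they are given in electronic energy, in the gas phase, at ωB97M-V/def2-TZVP//B3LYP-D3(BJ)/def2-SVP. Between starting material and product the calculation finds a reaction energy of 30.3 kcal/mol in electronic energy between the minima at the two ends of the path at ωB97M-V/def2-TZVP//B3LYP-D3(BJ)/def2-SVP in the gas phase. The climb to the saddle point comes out as a barrier of 92.8 kcal/mol in electronic energy above the minimum at the reactant end of the path at ωB97M-V/def2-TZVP//B3LYP-D3(BJ)/def2-SVP in the gas phase. The blind forecast of 55.0 kcal/mol for the barrier in electronic energy above the minimum at the reactant end of the path at ωB97M-V/def2-TZVP//B3LYP-D3(BJ)/def2-SVP in the gas phase came out 37.8 kcal/mol too low.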